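In the amine borane `C1CC([NH2+:6][BH3-:3])C1`, N6 carries a cyclobutyl group, H6 and the boron atom B3, while B3 carries H3 and two further hydrogens; N6 bears a formal positive charge and B3 a formal negative charge. In the imine `C[N:8]=[CH2:4]`, N8 carries a methyl group and is doubly bonded to C4, a methylene end. The reaction as drawn is `C1CC([NH2+:6][BH3-:3])C1.C[N:8]=[CH2:4]>>C1CC([NH:6][BH2:3])C1.C[NH:8][CH3:4]`. As drawn, from left to right, this step is a transfer of two hydrogens from an amine borane to an imine. H6 leaves N6 and passes to N8: H6-N6 breaks and H6-N8 forms. H3 leaves B3 and passes to C4: B3-H3 breaks and H3-C4 forms. C4-N8 drops to a single bond, which gives dimethylamine, `CNC`. In the other product, `[BH2:3][NH:6]C1CCC1`, N6 and B3 have no formal charge; N6 has one hydrogen and B3 has two. Nothing was optimised in a solvent model: the gas-phase geometries are kept, and the energy in such a model is computed on them as they are; barriers are heights above the separated molecules; one level serves throughout, B3LYP-D3(BJ)/def2-SVP, and the energies are electronic. In the gas phase this step's barrier is 5.1 kcal/mol; in a conductor-like polarizable continuum model of acetonitrile it is 13.3 kcal/mol; the shift with the change of medium is +8.2 kcal/mol. In the class as counted, 117 steps, this change of medium moves the barrier by +9.4 kcal/mol in the median; +6.9 kcal/mol to +11.1 kcal/mol covers eight of ten steps; this step is one of the counted; it lies within that span. Turning to a further step of this class, add 9.4 kcal/mol to its barrier in the gas phase to estimate the one in the conductor-like model of acetonitrile, the margin being 2.5 kcal/mol (so far does the span reach from its median); the margin speaks of the shift alone and leaves open whether the continuum model is right. With this step's own numbers the rule reads 5.1 kcal/mol plus 9.4 kcal/mol, or 14.5 kcal/mol; the barrier computed in the conductor-like model of acetonitrile is 13.3 kcal/mol, a distance of 1.2 kcal/mol, inside the margin; had nothing been added, 8.2 kcal/mol would lie between the two. This step's gas-phase barrier is better taken from ωB97M-V/def2-TZVP, which on the same geometries gives 13.7 kcal/mol.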